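Which bonds have to be made and which broken in `CC[N:4]=[N+:8]=[N-:3].C[C:5]1=[CH:7]C1>>CC[N:4]1[N:8]=[N:3][C@:5]2(C)C[C@H:7]12`? The step drawn here, read from left to right, is a 1,3-dipolar cycloaddition of an azide to an alkene.

Note to self, reading straight off the drawing. Two bonds have to be made: N4-C7 and N3-C5. Nothing on the drawing breaks outright; the existing bonds that change do so in order. N4-N8 drops to a single bond. C7-C5 drops to a single bond as well. N8-N3 is drawn double on both sides of the arrow.

Now the molecules. The azide is a chain of three nitrogens with the ethyl group at one end. N4 carries that ethyl group, N8 is the middle atom with the formal plus charge, and N3 is the open end with the formal minus charge and no substituent. The other molecule is a methylcyclopropene: a three-membered carbon ring made of C5, C7 and one unlabelled methylene carbon, with the double bond between C5 and C7. C5 carries the methyl group and C7 carries one hydrogen, so the two alkene carbons are different as drawn. The pairing in this drawing is specific: N3, the unsubstituted end of the azide, goes to C5, the methyl-bearing carbon, and N4, the ethyl-bearing end, goes to C7, the carbon with the hydrogen. The ethyl group, the methyl group and the ring methylene carbon stand on no list of changing bonds.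

The product has one new ring, closed through N4, N8, N3, C5 and C7, and it shares C5-C7 with the three-membered carbon ring. N4 now bears the ethyl group, N8 and C7; C5 bears the methyl group, the methylene carbon, C7 and N3. The formal charges on N8 and N3 are gone.

In this class two molecules meet at the saddle point; level, geometries and harmonic frequencies: B3LYP-D3(BJ)/def2-SVP; ideal gases, 298.15 K, 1 atm each; barriers count from the separated molecules. From electronic to Gibbs free energy a barrier adds three changes: zero-point energy, thermal enthalpy, and entropy times minus the temperature. The barrier goes from 10.5 kcal/mol in electronic energy to 23.6 kcal/mol in free energy: by +13.1 kcal/mol. Two molecules become one unit at the saddle point, so free motion turns into vibration: the entropy term alone comes to +12.7 kcal/mol. 470 reactions of the class are counted: their median correction is +13.9 kcal/mol, and four of five run from +12.9 kcal/mol to +15.1 kcal/mol; here it lies inside that range. What to try on a further reaction of the class: add 13.9 kcal/mol, allow a margin of 1.2 kcal/mol; at least four cases in five stayed inside that. This reaction's own sum, 24.4 kcal/mol, misses the computed 23.6 kcal/mol by 0.8 kcal/mol: inside the margin.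

How often such an estimate holds was counted on some computed cases of the class; for further cases it may hold less often.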